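On seeing the structures, the forecaster thought of a cycloaddition in which a three-atom unit adds across a ring double bond. The drawn reaction is `C1CC1[C:6]#[N+:7][O-:5].C[C:2]1=[CH:4]C1>>C[C@:2]12C[C@H:4]1[C:6](C1CC1)=[N:7][O:5]2`. Partner A is `[O-:5][N+:7]#[C:6]C1CC1`, which bears O5, C6 and N7, and partner B is `C[C:2]1=[CH:4]C1`, which bears C2 and C4. In partner A the carbon C6 carries a cyclopropyl group and is triply bonded to N7, which bears a formal positive charge and is joined to the formally negative O5. In partner B the double bond C4-C2 lies inside a three-membered ring, with a methyl group on C2 and a hydrogen on C4. Two new bonds are needed: C6-C4 forms and O5-C2 forms. The product `C[C@:2]12C[C@H:4]1[C:6](C1CC1)=[N:7][O:5]2` is a bicycle in which the new five-membered ring shares the C4-C2 edge with the three-membered ring that was already there.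

The forecaster reasoned that the small unsaturated ring of partner B would be the decisive feature. It reasoned that the two ring carbons would find relief as they move toward tetrahedral geometry, so that the addition should release a great deal of energy. From this the forecaster inferred that the barrier should lie below what an ordinary alkene would demand. The forecaster argued that a reaction of this kind should reach its transition state early, with long forming bonds and with both partners expected to be only slightly deformed. The forecaster also pictured the carbon end of partner A as the terminus that would engage the alkene more strongly. The contact from C6 to C4 was therefore expected to be the shorter of the two, and the contact from O5 to C2 was expected to be the longer.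

The geometry of the saddle point comes first. The reacting atoms C2, C4, C6, N7 and O5 form a ring of five atoms there, and the vibrational analysis shows a single imaginary frequency of 414i cm-1. On the carbon side, the optimised structure has C6-C4 at 2.27 Å at the transition state. The forecast of 2.25 Å for C6-C4 was 0.02 Å too short, which counts as a hit. On the oxygen side, the same structure has O5-C2 at 2.45 Å. For this second contact, the forecast of 2.50 Å for O5-C2 was 0.05 Å too long, which counts as a hit. The end points of both contacts are found in the product, which has C6-C4 at 1.48 Å at the product end of the path and O5-C2 at 1.42 Å.

The next question is how far the electronic reorganisation has gone at this geometry. A convention is needed here: charges are IAO charges and bond orders are Wiberg bond orders in the IAO basis, at B3LYP-D3(BJ)/def2-SVP. Among the bonds that were already present, the analysis finds a bond order of 2.14 for C6-N7 at the transition state, a bond order of 1.66 for C4-C2 and a bond order of 1.41 for O5-N7. For the new bonds, C6-C4 has covered 22% of the way to its product bond order, and O5-C2 has covered 16% of the way to its product bond order. As a single measure, the two forming bonds have made 19% of their change in bond order on average. On the position of the saddle point along the path, the blind forecast that the transition state would be early holds: the transition state is early. As for the course of the path, along the path the bonds change in one stage.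

What remains is the energy. The convention for it: unless something else is named, an energy here is an electronic energy at ωB97M-V/def2-TZVP on geometries from B3LYP-D3(BJ)/def2-SVP in the gas phase, and a barrier is counted from the complex of the two partners. The change from one end of the path to the other is a -70.4 kcal/mol reaction energy in electronic energy between the minima at the two ends of the path at ωB97M-V/def2-TZVP//B3LYP-D3(BJ)/def2-SVP in the gas phase. The cost of deforming the two molecules to their saddle-point shapes can be looked at separately: the electronic distortion energy of partner B at B3LYP-D3(BJ)/def2-SVP in the gas phase, 4.3 kcal/mol, is smaller than that of partner A, 13.2 kcal/mol. The height of the saddle point depends on the functional chosen for the energy. One alternative functional yields a barrier of 16.2 kcal/mol in electronic energy above the complex of the two partners at M06-2X/def2-TZVP//B3LYP-D3(BJ)/def2-SVP in the gas phase. Another yields a barrier of 15.4 kcal/mol in electronic energy above the complex of the two partners at ωB97X-D/6-311+G(d,p)//B3LYP-D3(BJ)/def2-SVP in the gas phase. The reference treatment of this text yields a barrier of 14.1 kcal/mol in electronic energy above the complex of the two partners at ωB97M-V/def2-TZVP//B3LYP-D3(BJ)/def2-SVP in the gas phase. The blind forecast of 6.5 kcal/mol for the barrier in electronic energy above the complex of the two partners at ωB97M-V/def2-TZVP//B3LYP-D3(BJ)/def2-SVP in the gas phase was 7.6 kcal/mol too low.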